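`Clc1ccccc1[C:7](c1ccccc1Cl)=[O+:5][O-:8].[NH3:2]`

Two chlorophenyl rings sit on C7 in this step, and in each ring the chlorine stands on the carbon next to the one bonded to C7: `Clc1ccccc1[C:7](c1ccccc1Cl)=[O+:5][O-:8].[NH3:2]>>Clc1ccccc1[C:7](c1ccccc1Cl)([O:5][OH:8])[NH2:2]`. The step drawn here, read from left to right, is an addition of an N-H bond across a carbonyl oxide.

The left side has two molecules. In the carbonyl oxide, `[O-:8][O+:5]=[C:7](c1ccccc1Cl)c1ccccc1Cl`, C7 is double-bonded to O5, and O5 is single-bonded to the terminal oxygen, O8. O5 carries a formal plus charge and O8 a formal minus charge, which leaves the molecule neutral overall. The partner is ammonia, `[NH3:2]`, where N2 has three hydrogens, one of them named H2, and no formal charge. The right side has a single molecule, `NC(OO)(c1ccccc1Cl)c1ccccc1Cl`, and no formal charges anywhere.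

Two bonds are new on the product side, at opposite ends of the three-atom unit of C7, O5 and O8. C7-N2 forms at the carbon end, and O8-H2 forms at the terminal oxygen. One bond is gone: N2-H2 breaks, which takes H2 away from the nitrogen. C7-O5 drops to a single bond. C7 has three bonded neighbours on the left and four on the right, with N2 as the new one. On the right, C7 bears an amino group, made up of N2 and its two remaining hydrogens, and a hydroperoxide group, made up of O5 and O8 with H2 at its end.

Energies, geometries and harmonic frequencies alike come from B3LYP-D3(BJ)/def2-SVP, gas phase; in this class two molecules become one; for both reaction energies the reactant side's energy is taken off the product side's: a difference between the separate, relaxed molecules of the two sides; each species counts as an ideal gas at 1 atm, 298.15 K; what is called the entropy term is minus the temperature times the change of entropy: plus where entropy is lost, minus where it is gained. For this step the calculation gives a reaction energy of -39.9 kcal/mol in electronic energy and of -25.5 kcal/mol in free energy: its correction is +14.4 kcal/mol. The entropy term alone comes to +11.6 kcal/mol: the product is one molecule where two moved and turned freely, and that motion is now vibration; the remaining +2.8 kcal/mol of the correction comes from zero-point energy and thermal enthalpy. Over all 30,148 computed steps in which two molecules become one, whatever their class, none larger than 28 non-hydrogen atoms, the correction has a median of +18.1 kcal/mol, and four in five lie between +16.0 kcal/mol and +19.8 kcal/mol; for a similar step of a class not counted here the rule by the count of molecules says: add 18.1 kcal/mol to its electronic reaction energy; margin 2.1 kcal/mol. That margin comes from the classes counted, most of them cycloadditions, and does not hold for every class: many steps that join two molecules add only about 15 kcal/mol. The 41 steps counted for this class have their median correction at +15.8 kcal/mol, and four in five of the corrections lie between +13.9 kcal/mol and +17.2 kcal/mol; this step's own correction lies inside that range. The class's own rule puts the reaction energy in free energy of a further step of the class at its electronic reaction energy plus 15.8 kcal/mol, margin 1.9 kcal/mol (how far that range reaches from its median: at least four in five of the counted steps stay within that margin); the margins told here describe the correction's spread, not the reaction energy's accuracy. For this step the count of molecules alone leads to -21.8 kcal/mol, the calculation to -25.5 kcal/mol: a gap of 3.7 kcal/mol, outside the count's margin of 2.1 kcal/mol. With the class known, -39.9 kcal/mol plus 15.8 kcal/mol comes to -24.1 kcal/mol, which leaves 1.4 kcal/mol to the computed -25.5 kcal/mol, inside the class's margin of 1.9 kcal/mol; on this step the class's rule is the closer of the two.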